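The two reactants are `CO[C:3]1=[CH:6][CH:7]=[CH:4]C1` and `[CH2:1]=[C:5](F)C=O`. In the five-membered ring of the former, C3 bears the methoxy group and is joined to the ring methylene, and the chain C3, C6, C7, C4 carries the two double bonds as drawn. In the latter, C5 bears both the fluorine and the aldehyde group, while C1 is a plain methylene end. The product `CO[C@:3]12[CH:6]=[CH:7][C@H:4](C1)[C@@:5](F)(C=O)[CH2:1]2` shows what has to happen. C3-C1 forms and C4-C5 forms. C3-C6, C7-C4 and C1-C5 each drop to a single bond, and C6-C7 rises to a double bond. The reacting atoms make a ring of six at the transition state, which is endo, with the fluorinated aldehyde s-cis.

The forecaster mistakenly reasoned that the methoxy oxygen would make C3 the nucleophilic end of its molecule, though that end is really the far terminus, C4. It reasoned that the carbonyl group would polarise C1 into the electrophilic end of the other, so that, on its mistaken view of C3, the bond between C3 and C1 would join matched termini. The ring was thought to cost nothing in conformation, and the fluorine was expected to add some activation. A low barrier for a thermal cycloaddition was therefore expected. For the reaction energy, the forecaster argued that trading two pi bonds for two sigma bonds should release much energy, and that the bicyclic frame and the two quaternary carbons would take some of it back.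

A convention comes before any energy: unless something else is named, an energy here is an electronic energy at ωB97M-V/def2-TZVP on geometries from B3LYP-D3(BJ)/def2-SVP in the gas phase, and a barrier is counted from the separated molecules. For the saddle point the calculation gives a 13.9 kcal/mol barrier in electronic energy above the separated molecules at ωB97M-V/def2-TZVP//B3LYP-D3(BJ)/def2-SVP in the gas phase. On that quantity, the blind forecast of 12.0 kcal/mol for the barrier in electronic energy above the separated molecules at ωB97M-V/def2-TZVP//B3LYP-D3(BJ)/def2-SVP in the gas phase came out 1.9 kcal/mol too low, which counts as a hit. The blind forecast of -34.0 kcal/mol for the reaction energy in electronic energy between the separate, relaxed molecules of the two sides at ωB97M-V/def2-TZVP//B3LYP-D3(BJ)/def2-SVP in the gas phase came out 5.1 kcal/mol too low.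

The count can also start from another zero. The same saddle point then stands for a 19.1 kcal/mol barrier in electronic energy above the complex of the two partners at ωB97M-V/def2-TZVP//B3LYP-D3(BJ)/def2-SVP in the gas phase. At the level of the geometries, counted from the complex of the two partners the barrier in electronic energy at B3LYP-D3(BJ)/def2-SVP in the gas phase is 7.9 kcal/mol higher than counted from the separated molecules. The depth of the complex is no sharp number here: in a double-zeta basis close partners borrow each other's basis functions, and that lowers both the complex and the transition state by a few kcal/mol against the separated molecules.

There remains the level of theory: keeping the structures of the saddle point and of the minima on both sides as B3LYP-D3(BJ)/def2-SVP gave them, the barrier in electronic energy above the separated molecules in the gas phase is 8.0 kcal/mol at B3LYP-D3(BJ)/def2-SVP, 9.5 kcal/mol at M06-2X/6-31G(d), 8.6 kcal/mol at PBE0-D3(BJ)/def2-TZVP, 12.2 kcal/mol at ωB97X-D/def2-SVP and 13.9 kcal/mol at ωB97M-V/def2-TZVP. Set against the geometry's own level, going from B3LYP-D3(BJ)/def2-SVP to PBE0-D3(BJ)/def2-TZVP//B3LYP-D3(BJ)/def2-SVP, in electronic energy in the gas phase, moves the barrier, counted from the separated molecules, by 0.5 kcal/mol, which counts as about the same. Next, going from B3LYP-D3(BJ)/def2-SVP to M06-2X/6-31G(d)//B3LYP-D3(BJ)/def2-SVP, in electronic energy in the gas phase, raises the barrier, counted from the separated molecules, by 1.4 kcal/mol. Finally, going from B3LYP-D3(BJ)/def2-SVP to ωB97X-D/def2-SVP//B3LYP-D3(BJ)/def2-SVP, in electronic energy in the gas phase, raises the barrier, counted from the separated molecules, by 4.1 kcal/mol.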